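`C[C@H:3](C1CCCC1)[C:1](=O)[N:4]=[N+:6]=[N-:9]>>C[C@H:3](C1CCCC1)[N:4]=[C:1]=O.[N:6]#[N:9]`

`COC[C@H:3](C)[C:1](=O)[N:4]=[N+:6]=[N-:9]>>COC[C@H:3](C)[N:4]=[C:1]=O.[N:6]#[N:9]`

As drawn, from left to right, either reaction is a Curtius rearrangement.

Same in both: the starting molecule is an acyl azide. C1 is the carbonyl carbon, bonded on one side to C3 and on the other to the azide chain N4, N6, N9. C3 is a stereocentre, and it carries a hydrogen and a methyl group besides its bond to C1. The cyclopentyl member and the methoxymethyl member change the same bonds: C3-N4 forms, C3-C1 breaks and N4-N6 breaks. C1-N4 rises to a double bond, and N6-N9 rises to a triple bond.

The one group that differs is the third substituent on C3. In the cyclopentyl member it is a saturated five-membered carbon ring, attached through one ring carbon. In the methoxymethyl member it is a methylene carbon carrying a methoxy group. Either way, the group stands directly on C3, an atom where one bond forms and another breaks.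

Each reaction gives two products. One is an isocyanate, in which C3 sits on N4 and the chain runs N4, C1, oxygen, with the varied group still on C3. The other is dinitrogen, made up of N6 and N9.

Electronic energy and the level B3LYP-D3(BJ)/def2-SVP apply to every barrier here; the zero of both barriers is the reactant at its lowest located minimum; the geometries come from the gas phase for both media; gaps of 1.0 kcal/mol or less are left uncalled.

The barriers in the gas phase are 33.6 kcal/mol for the cyclopentyl member and 35.7 kcal/mol for the methoxymethyl member; the cyclopentyl member's is the lower by 2.1 kcal/mol.

In a conductor-like polarizable continuum model of acetonitrile the barrier is 32.5 kcal/mol for the cyclopentyl member and 34.2 kcal/mol for the methoxymethyl member; the gap is 1.7 kcal/mol, and the lower barrier is the cyclopentyl member's.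

From the gas phase to the conductor-like model of acetonitrile the cyclopentyl member's barrier moves by -1.1 kcal/mol and the methoxymethyl member's by -1.5 kcal/mol; the gap between the two, counted as the methoxymethyl member's barrier less the cyclopentyl member's, changes from +2.1 kcal/mol to +1.7 kcal/mol, by 0.4 kcal/mol.

Across 238 counted pairs of 183 reactions in this class, by size, the median move is 1.4 kcal/mol for a barrier and 0.3 kcal/mol for a gap, and eight gaps of ten move by 0.7 kcal/mol or less; of the 100 pairs whose gap is called in the gas phase, the order in the conductor-like model of acetonitrile is the same in 85, the reverse in none and too close to call in 15; this pair is among those counted.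

With a further pair of the class in view, what the gap is in the gas phase serves as the estimate in the conductor-like model of acetonitrile, and eight of ten stay within 0.7 kcal/mol of that; against a gap's 0.3 kcal/mol, a barrier's own median move is 1.4 kcal/mol: twice as much or more; these numbers leave aside how near the continuum model comes to the truth.

Worked on this pair: a move of 0.4 kcal/mol, within the allowance of 0.7 kcal/mol; the pair's order holds: the cyclopentyl member has the lower barrier in the gas phase and in the conductor-like model of acetonitrile.

How often such an estimate holds was counted on some computed cases of the class; for further cases it may hold less often.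

The gas-phase barriers are better taken from ωB97M-V/def2-TZVP, which on the same geometries gives 25.9 kcal/mol for the cyclopentyl member and 27.9 kcal/mol for the methoxymethyl member.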